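In `O=[C:9]([CH:3]=[O:5])[CH:2](O)[NH2:6]` the carbon C2 carries a hydroxyl group and the amino nitrogen N6, and it is joined to the ketone carbon C9. C9 in turn bears the aldehyde carbon C3 with its oxygen O5. The amino hydrogen H6 on N6 and the aldehyde oxygen O5 are thus the two ends of a chain that runs H6, N6, C2, C9, C3, O5. The products are `[H]/[N:6]=[CH:2]\O` and `O=[C:9]=[CH:3][OH:5]`, so the molecule is cut in two. Read from the drawn structures, O5-H6 forms, N6-H6 breaks and C2-C9 breaks. C2-N6 rises to a double bond, C9-C3 rises to a double bond, and C3-O5 drops to a single bond. Three bonds to the left and right of the cut change their order while the hydrogen passes from nitrogen to oxygen. At the saddle point the reacting atoms form a ring of six atoms, made up of the chain just named and closed by the hydrogen between N6 and O5.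

The saddle point and the minima on both sides of it were optimised at B3LYP-D3(BJ)/def2-SVP in the gas phase; the other two levels are single points on those geometries. How high is the climb to this saddle point? How does the number move when the level is changed while the geometries stay? And where do the fragments lie relative to the starting molecule? On the convention for the energies: what follows is electronic energy at B3LYP-D3(BJ)/def2-SVP in the gas phase wherever nothing else is named, with each barrier counted from the minimum at the reactant end of the path.

For the climb, with the saddle point and the minima on both sides kept as optimised at B3LYP-D3(BJ)/def2-SVP, the barrier in electronic energy above the minimum at the reactant end of the path in the gas phase comes to 40.9 kcal/mol at B3LYP-D3(BJ)/def2-SVP, 41.1 kcal/mol at B3LYP/def2-SVP and 48.3 kcal/mol at ωB97M-V/def2-TZVP.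

The reaction energies are taken in the same order of levels. At the geometry's own level the calculation gives a reaction energy in electronic energy between the minima at the two ends of the path at B3LYP-D3(BJ)/def2-SVP in the gas phase that comes to 20.6 kcal/mol. The next level yields a reaction energy in electronic energy between the minima at the two ends of the path at B3LYP/def2-SVP//B3LYP-D3(BJ)/def2-SVP in the gas phase that comes to 19.0 kcal/mol. From the third level comes a reaction energy in electronic energy between the minima at the two ends of the path at ωB97M-V/def2-TZVP//B3LYP-D3(BJ)/def2-SVP in the gas phase that comes to 22.4 kcal/mol.

The shifts of the barrier against the geometry's own level remain. According to the calculation, set against B3LYP-D3(BJ)/def2-SVP, B3LYP/def2-SVP//B3LYP-D3(BJ)/def2-SVP moves the barrier, counted from the minimum at the reactant end of the path, by 0.2 kcal/mol, which counts as about the same, both in electronic energy in the gas phase. For the other single-point level, set against B3LYP-D3(BJ)/def2-SVP, ωB97M-V/def2-TZVP//B3LYP-D3(BJ)/def2-SVP raises the barrier, counted from the minimum at the reactant end of the path, by 7.4 kcal/mol, both in electronic energy in the gas phase.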